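Start with the groups in the drawing: `CC(=O)c1cccc(-[c:9]2[n:7][s:4][c:1](=O)[o:3]2)c1>>CC(=O)c1cccc([C:9]#[N+:7][S-:4])c1.O=[C:1]=[O:3]`. C9 carries a benzene ring, and that benzene ring has an acetyl group meta to the link. C1 carries an exocyclic carbonyl oxygen. As drawn, from left to right, this step is a loss of carbon dioxide from a 1,3,4-oxathiazol-2-one to a nitrile sulfide.

The heterocycle on the left is a five-membered ring of one oxygen, one sulfur, one nitrogen and two carbons. Going round it, C9 is joined to N7, N7 to S4, S4 to C1, C1 to O3, and O3 to C9. Neither N7 nor S4 has a substituent outside the ring, and the whole molecule is drawn with no formal charges.

Two bonds of this ring break: C9-O3 and S4-C1. Each atom pair bonded on the right is already bonded on the left, which leaves the product side with no new connection between atoms. The one molecule on the left becomes two on the right. O3 leaves C9 and keeps C1 as its one neighbour. C1-O3 rises to a double bond, and C1 now has a double bond to each of its two oxygens, which makes up the carbon dioxide. The other product is the open chain of C9, N7 and S4, with the acetyl-bearing benzene ring on C9. C9-N7 is drawn as a triple bond in it. S4 has N7 as its one neighbour. N7 carries a formal positive charge and S4 a formal negative charge.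

Both levels are run on one set of geometries, from B3LYP-D3(BJ)/def2-SVP; by reaction energy is meant the difference between the separate, relaxed molecules of the two sides; all energies are electronic energies in the gas phase. From M06-2X/def2-TZVP to ωB97M-V/def2-TZVP this step's reaction energy goes from 17.8 kcal/mol to 22.5 kcal/mol, a shift of +4.7 kcal/mol. In this class, with 261 steps counted, the median shift is +4.7 kcal/mol, with eight of ten between +4.4 kcal/mol and +5.0 kcal/mol; this step, one of those counted, lies inside that span. With a further step of this class in hand, add 4.7 kcal/mol to the value at M06-2X/def2-TZVP, and the result estimates that step's reaction energy at ωB97M-V/def2-TZVP, usually to within 0.3 kcal/mol, that span's farthest reach from its median; such a margin covers the move from one level to the other and says nothing of the error left at the second. Worked on this step, 17.8 kcal/mol plus 4.7 kcal/mol makes 22.5 kcal/mol: the value at ωB97M-V/def2-TZVP, to the tenth.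

How often such an estimate holds was counted on some computed cases of the class; for further cases it may hold less often.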